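Read the reactant `C[C:8](C)=[C:2](C)[CH2:4][CH:7]=O` as drawn. The double bond C2-C8 carries four carbon groups: two methyl groups on C8, one methyl group on C2, and the methylene C4, also on C2. C4 in turn holds the formyl carbon C7, which is double-bonded to oxygen. In the product `C[C:8]1(C)[C@:2](C)([CH:7]=O)[CH2:4]1` a three-membered ring is made of C2, C4 and C8, and the formyl group sits on C2 beside the methyl group.

Setting the two drawings side by side gives the bookkeeping. C4-C8 forms, and with it the ring closes. C2-C7 forms, which puts the formyl group on the ring carbon. C4-C7 breaks. C2-C8 drops to a single bond. The four reacting atoms C2, C4, C7 and C8 make up a four-membered ring at the transition state.

What would one make of this from the structures alone? The forecaster pictured the alkene attacking the carbonyl carbon through C2. It reasoned that positive character would then build on C8, and that the two methyl groups there should stabilise it. The forecaster thought that C4 would slide from C7 to C8 only as a response to that. C2-C7 was therefore expected to be a developed bond at the transition state, with C4-C7 expected to be stretched only moderately. The forecaster argued that ring building, the loss of a carbon-carbon single bond and charge separation should all push the barrier up.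

Now the geometry at the saddle point, where the calculation gives 2.10 Å for C4-C8 and 1.62 Å for C2-C7 and 1.57 Å for C4-C7 at the transition state. On the new bond to the formyl carbon: the forecast of 1.80 Å for C2-C7 was 0.18 Å too long. On the bond that has to go: the forecast of 1.72 Å for C4-C7 was 0.15 Å too long, which counts as a hit.

Lengths alone do not tell how much bonding is there. A word on definitions: charges are IAO charges and bond orders are Wiberg bond orders in the IAO basis, at B3LYP-D3(BJ)/def2-SVP on the data set's geometries. The calculation gives a bond order of 0.75 for C2-C7 at the transition state and a bond order of 0.82 for C4-C7, both around the formyl carbon. For the ring-closing contact it gives a bond order of 0.40 for C4-C8, and for the former double bond a bond order of 1.30 for C2-C8. Expressed as shares of the change: C2-C7 stands at 76% of its change in bond order, and C4-C7 stands at 17% of its change in bond order. For the ring closure, C4-C8 stands at 42% of its change in bond order. On the pair of bonds at C7: the blind forecast that C2-C7 would be further along than C4-C7 at the transition state holds: at the transition state, C2-C7 is further along than C4-C7. Over the whole set, the three forming and breaking bonds have made 45% of their change in bond order on average at the transition state, and the saddle point is central.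

Where does the charge sit in this four-membered arrangement? The calculation finds C8 with a charge of 0.15 e at the transition state and C4 with a charge of -0.22 e, the two atoms of the ring-closing bond.

That leaves the cost. For the energies, barriers are counted from the reactant as the data set optimised it on its own; unless something else is named they are given in electronic energy, in the gas phase, at B3LYP-D3/TZVP. The RGD1 data set gives the energies, at B3LYP-D3/TZVP; ours, on the set's geometries, are the bond orders and charges, at B3LYP-D3(BJ)/def2-SVP; the set assigned the saddle point to this reaction with a trained classifier, and it reports no path followed from it at a DFT level. The calculation gives a barrier in electronic energy at B3LYP-D3/TZVP in the gas phase (above the reactant as the data set optimised it on its own) that comes to 73.1 kcal/mol. On this height: the blind forecast of 58.0 kcal/mol for the barrier in electronic energy at B3LYP-D3/TZVP in the gas phase (above the reactant as the data set optimised it on its own) was 15.1 kcal/mol too low. Comparing the open aldehyde with the cyclopropane, the calculation gives a 4.8 kcal/mol reaction energy in electronic energy at B3LYP-D3/TZVP in the gas phase (between the molecules of the two sides, each as the data set optimised it on its own). For the way back, opening the ring again, it gives a reverse barrier in electronic energy at B3LYP-D3/TZVP in the gas phase (above the product as the data set optimised it on its own) that comes to 68.3 kcal/mol.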